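The bonds to be made and broken can be read from the labelled step `C[C:7](=[CH2:6])[N-:8][N+:4]#[C:2]C1CCCC1>>C[C:7]1=[N:8][N:4]=[C:2](C2CCCC2)[CH2:6]1`. One new bond forms, C2-C6, between the carbon that bears the cyclopentyl group and the methylene end of the vinyl unit. C7-C6 drops to a single bond, and N8-C7 rises to a double bond. C2-N4 is drawn triple on the left and double on the right. Every pair of atoms joined on the left stays joined on the right. The left side carries a negative formal charge on N8 and a positive one on N4, and the right side carries neither. The product `C[C:7]1=[N:8][N:4]=[C:2](C2CCCC2)[CH2:6]1` contains a new ring of five atoms, in which the two nitrogens stand next to each other. The methyl group stays on C7 and the cyclopentyl group stays on C2.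

The step drawn here, read from left to right, is a 1,5-electrocyclisation of an N-vinyl nitrile imine.

Three questions stand open. How high is the saddle point on the way from the open chain to the ring? What happens to that height when the same structures are taken to other levels of theory? How far down does the step end?

The height of one saddle point can be quoted as several numbers, each of them correct, and each needs its terms named. The setting, unless another is named: electronic energy, ωB97M-V/def2-TZVP//B3LYP-D3(BJ)/def2-SVP, the gas phase, with a barrier measured from the minimum at the reactant end of the path. For this saddle point the calculation finds a 14.9 kcal/mol barrier above the minimum at the reactant end of the path, in electronic energy at ωB97M-V/def2-TZVP//B3LYP-D3(BJ)/def2-SVP in the gas phase.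

The geometries can stay as they are while the energy of each structure is evaluated anew. One set of structures, the saddle point and the minima on both sides as optimised at B3LYP-D3(BJ)/def2-SVP, gives a barrier in electronic energy above the minimum at the reactant end of the path in the gas phase of 17.9 kcal/mol at B3LYP-D3(BJ)/def2-SVP, 16.9 kcal/mol at B3LYP-D3(BJ)/def2-TZVP, 17.6 kcal/mol at PBE0-D3(BJ)/def2-SVP, 16.2 kcal/mol at PBE0-D3(BJ)/def2-TZVP and 14.9 kcal/mol at ωB97M-V/def2-TZVP. Each shift below starts from the level at which those structures were optimised. Going from B3LYP-D3(BJ)/def2-SVP to PBE0-D3(BJ)/def2-SVP//B3LYP-D3(BJ)/def2-SVP, in electronic energy in the gas phase, moves the barrier, counted from the minimum at the reactant end of the path, by 0.3 kcal/mol: the two values count as about the same. Going from B3LYP-D3(BJ)/def2-SVP to PBE0-D3(BJ)/def2-TZVP//B3LYP-D3(BJ)/def2-SVP, in electronic energy in the gas phase, lowers the barrier, counted from the minimum at the reactant end of the path, by 1.7 kcal/mol.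

That leaves the last question, the energy between the two ends of the path. Two values are at hand for it.

The step has a reaction energy that comes to -39.0 kcal/mol between the minima at the two ends of the path, in electronic energy at B3LYP-D3(BJ)/def2-SVP in the gas phase. The same step has a reaction energy that comes to -49.5 kcal/mol between the minima at the two ends of the path, in electronic energy at ωB97M-V/def2-TZVP//B3LYP-D3(BJ)/def2-SVP in the gas phase.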